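Exam question: which bonds are new and which are gone in the step `C[C:7](=[CH2:9])[N-:3][N+:1]#[C:6]c1cccc(Cl)c1>>C[C:7]1=[N:3][N:1]=[C:6](c2cccc(Cl)c2)[CH2:9]1`?

On the reactant side, C7 carries a methyl group, N3 and the methylene end C9, to which it is double-bonded. C6 carries a phenyl ring with a chlorine atom in the meta position and is triple-bonded to N1. N1 bears the formal positive charge and N3, its neighbour, the formal negative charge.

The step drawn here, read from left to right, is a 1,5-electrocyclisation of an N-vinyl nitrile imine.

The reactant is an open chain in its reacting part, running C9, C7, N3, N1, C6, with C9 and C6 as its two ends. C6-C9 forms, and this new bond closes the ring. The ring of the product has five members, two of them nitrogen atoms. C7-C9 drops to a single bond. N3-C7 rises to a double bond. C6-N1 goes from a triple bond in the reactant to a double bond in the product. The drawing shows no link between two atoms that is gone: one bond is new and none is broken. C9 ends as a ring methylene group bonded to C6 and C7. The product carries no formal charge on any atom.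

A reaction energy is the difference between the reactant and the product, each at its lowest located minimum; electronic energies in the gas phase are used throughout; both levels are run on one set of geometries, from B3LYP-D3(BJ)/def2-SVP. For this step the calculation gives a reaction energy of -46.0 kcal/mol at M06-2X/def2-TZVP and of -52.4 kcal/mol at ωB97M-V/def2-TZVP; that is a shift of -6.4 kcal/mol. Over 133 counted steps of this class, the median shift is -5.8 kcal/mol and eight of ten fall between -6.5 kcal/mol and -5.1 kcal/mol; this step, one of those counted, lies inside that span. Given a further step of the class, the class's rule gives that step's reaction energy at ωB97M-V/def2-TZVP as the one at M06-2X/def2-TZVP less 5.8 kcal/mol, usually to within 0.7 kcal/mol (how far that span reaches from its median); the margin is on the shift between the two levels alone, not on how accurate either level is. This step by the rule: -46.0 kcal/mol less 5.8 kcal/mol comes to -51.8 kcal/mol; the calculation at ωB97M-V/def2-TZVP has -52.4 kcal/mol; the two values lie 0.6 kcal/mol apart, inside the margin.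

How often such an estimate holds was counted on some computed cases of the class; for further cases it may hold less often.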